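Question: in the step `CO[C:8](=O)[C@:3]1(C)[CH:4]=[CH:5][CH:7]=[C:6]1C>>CO[C:8](=O)[C@H:4]1[C:3](C)=[C:6](C)[CH:7]=[CH:5]1`, which bonds change between which atoms, what does each reacting atom bear on either side, and how high is the barrier?

The reactant `CO[C:8](=O)[C@:3]1(C)[CH:4]=[CH:5][CH:7]=[C:6]1C` carries a methyl group and the ester group on C3, a methyl group on the neighbouring ring atom C6, and a hydrogen on its other neighbour, C4.

As drawn, from left to right, this step is a [1,5]-sigmatropic shift of an acyl group around a cyclopentadiene ring.

The ring of the reactant has five carbon atoms. Read around the ring, they run C3, C4, C5, C7, C6 and back to C3. C3 is the one saturated ring atom: a quaternary carbon and a stereocentre as drawn, joined to C8, to its methyl carbon, to C4 and to C6. Two double bonds stand in the ring, C4-C5 and C7-C6, linked by the single bond C5-C7. C5 and C7 each bear one hydrogen. C8 is the carbonyl carbon of the ester group; it carries the doubly bonded oxygen and the methoxy oxygen, and these stay as drawn on both sides.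

One bond forms and one breaks: C8-C4 forms, and C8-C3 breaks. Four ring bonds change their order. C3-C6 rises to a double bond, and C5-C7 rises to a double bond. C4-C5 drops to a single bond, and C7-C6 drops to a single bond.

In the product `CO[C:8](=O)[C@@H:4]1[CH:5]=[CH:7][C:6](C)=[C:3]1C`, C4 is the saturated ring atom and the new stereocentre, bearing the ester group and its hydrogen. C3 is now a doubly bonded ring carbon that keeps its methyl group, and the two methyl groups stand on the two ends of the new double bond C3-C6.

In this class one molecule passes through the saddle point; level, geometries and harmonic frequencies: B3LYP-D3(BJ)/def2-SVP; an ideal gas, 298.15 K, 1 atm; barriers count from the reactant at its lowest located minimum.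

From electronic to Gibbs free energy a barrier adds three changes: zero-point energy, thermal enthalpy, and entropy times minus the temperature.

The barrier goes from 29.7 kcal/mol in electronic energy to 28.4 kcal/mol in free energy: by -1.3 kcal/mol.

Four in five of 145 counted reactions of the class show a correction from -1.4 kcal/mol to +0.1 kcal/mol, median -0.6 kcal/mol; here it lies inside that range.

Taking 0.6 kcal/mol off the electronic barrier of each of these reactions gave the one in free energy to within 0.8 kcal/mol in at least four cases in five: the margin to keep.

Here: 29.7 kcal/mol less 0.6 kcal/mol leaves 29.1 kcal/mol, against 28.4 kcal/mol computed: 0.7 kcal/mol apart, inside the margin.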